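`CC(C)[C:2](C)=[C:5]=O.C1CC1[CH:7]=[O:6]`

Which bonds have to be made and broken among C2, C5, O6 and C7 in `CC(C)[C:2](C)=[C:5]=O.C1CC1[CH:7]=[O:6]>>CC(C)[C@@:2]1(C)[C:5](=O)[O:6][C@@H:7]1C1CC1`?

As drawn, from left to right, this step is a [2+2] cycloaddition of a ketene with a carbonyl compound to a beta-lactone.

Two bonds form, C2-C7 and C5-O6. No bond breaks. The double bond C2-C5 drops to a single bond, and the double bond C7-O6 drops to a single bond.

What does each molecule bring to these atoms? The ketene supplies C2 and C5. C2 bears a methyl group and an isopropyl group. C5 is the middle carbon of the ketene chain, doubly bonded to C2 on one side and to an unlabelled oxygen on the other. That oxygen stays doubly bonded to C5 on both sides of the equation.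

The aldehyde supplies C7 and O6. C7 bears a hydrogen and a cyclopropyl group, and O6 is the carbonyl oxygen, bonded to C7 alone. The three-membered ring of the cyclopropyl group is drawn intact on both sides, and none of its bonds stands among those that change.

Which atom of one molecule meets which atom of the other? The substituted end of the ketene, C2, joins the carbonyl carbon C7. The middle carbon C5 joins the carbonyl oxygen O6.

What is new in the product? A four-membered ring of C2, C5, O6 and C7 has closed. C2 now bears four carbon substituents, C5 is the carbonyl carbon of the ring ester, and C7 bears O6, C2, its hydrogen and the cyclopropyl group. C2 and C7 are both drawn as stereocentres.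

The geometries come from B3LYP-D3(BJ)/def2-SVP; the barriers, electronic energies in the gas phase, count from the separated molecules.

28.9 kcal/mol at M06-2X/def2-TZVP, 27.8 kcal/mol at ωB97M-V/def2-TZVP: this step's barrier moves by -1.1 kcal/mol between the two.

The class's own record, 357 steps computed alike: a median move of -0.9 kcal/mol, eight of ten from -1.3 kcal/mol to 0.0 kcal/mol: this step lies inside that span.

What to allow for on a next step of this class computed alike: 0.9 kcal/mol around the barrier at M06-2X/def2-TZVP with the class's median added, as in eight of ten or more of these steps.

For this step too the sum came within the allowance: 28.0 kcal/mol, 0.2 kcal/mol from its barrier at ωB97M-V/def2-TZVP.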